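A: Take `FC(F)(F)c1cccc([C:1]2=[CH:5][C@H:8]([SiH3:9])[CH:6]=[CH:3]2)c1>>FC(F)(F)c1cccc([C:1]2=[CH:3][C@@H:6]([SiH3:9])[CH:8]=[CH:5]2)c1`, where Si9-C6 forms and Si9-C8 breaks.

B: Does the ring stay as it is around that change?

A: Its double bonds move. C8-C5 rises to a double bond, and so does C3-C1. C6-C3 drops to a single bond, and so does C1-C5.

B: Where does silicon sit on each side?

A: On the left, C8 carries silicon and one hydrogen. On the right, C6 carries them. C8 and C6 are direct neighbours in the ring, so silicon travels to the adjacent carbon. C1 carries the aryl ring with its trifluoromethyl group on both sides.

B: Compare the two sides with the labels taken away.

A: They have the same connectivity and opposite configuration at the ring carbon that carries silicon. The two drawn molecules are mirror images.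

A: As drawn, from left to right, this step is a [1,5]-sigmatropic shift of a silyl group around a cyclopentadiene ring.

B: How high is the barrier of that step? One saddle point can be quoted in several ways, so which energy do we take, and counted from where? Does the number move when the method changes on fixed geometries? Does it move when a solvent surrounds the molecule? And where does the path end?

A: Start from one convention: energies are given in electronic energy at ωB97M-V/def2-TZVP//B3LYP-D3(BJ)/def2-SVP in the gas phase, unless something else is named, and a barrier is counted from the reactant at its lowest located minimum. This step then has a barrier in electronic energy above the reactant at its lowest located minimum at ωB97M-V/def2-TZVP//B3LYP-D3(BJ)/def2-SVP in the gas phase that comes to 12.7 kcal/mol.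

B: Now keep the geometries and swap the method. What does each one give?

A: On the geometries optimised at B3LYP-D3(BJ)/def2-SVP, the saddle point's and those of the minima on both sides, the barrier in electronic energy above the reactant at its lowest located minimum in the gas phase comes to 14.2 kcal/mol at B3LYP-D3(BJ)/def2-SVP, 14.7 kcal/mol at B3LYP/6-31G(d), 11.6 kcal/mol at M06-2X/def2-TZVP and 12.7 kcal/mol at ωB97M-V/def2-TZVP.

B: And counted against the method that produced the geometries?

A: Take one method at a time. Going from B3LYP-D3(BJ)/def2-SVP to B3LYP/6-31G(d)//B3LYP-D3(BJ)/def2-SVP, in electronic energy in the gas phase, moves the barrier, counted from the reactant at its lowest located minimum, by 0.5 kcal/mol, which counts as about the same. Next, going from B3LYP-D3(BJ)/def2-SVP to M06-2X/def2-TZVP//B3LYP-D3(BJ)/def2-SVP, in electronic energy in the gas phase, lowers the barrier, counted from the reactant at its lowest located minimum, by 2.6 kcal/mol.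

B: What happens once a solvent enters?

A: The calculation has two solvents, each in two continuum models. Going from the gas phase to a conductor-like polarizable continuum model of acetonitrile at B3LYP-D3(BJ)/def2-SVP, in electronic energy, moves the barrier, counted from the reactant at its lowest located minimum, by 0.3 kcal/mol, which counts as about the same. With the second model, going from the gas phase to the SMD (solvation model based on density) continuum model of acetonitrile at B3LYP-D3(BJ)/def2-SVP, in electronic energy, moves the barrier, counted from the reactant at its lowest located minimum, by 0.2 kcal/mol, which counts as about the same.

B: And the other solvent, with its two models?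

A: Going from the gas phase to a conductor-like polarizable continuum model of toluene at B3LYP-D3(BJ)/def2-SVP, in electronic energy, moves the barrier, counted from the reactant at its lowest located minimum, by 0.2 kcal/mol, which counts as about the same. Then, going from the gas phase to the SMD (solvation model based on density) continuum model of toluene at B3LYP-D3(BJ)/def2-SVP, in electronic energy, moves the barrier, counted from the reactant at its lowest located minimum, by 0.0 kcal/mol, which counts as about the same.

B: Where does the step lead?

A: The step has a reaction energy in electronic energy between the minima at the two ends of the path at B3LYP-D3(BJ)/def2-SVP in the gas phase that comes to 0.1 kcal/mol. The path shows a reaction energy in electronic energy between the minima at the two ends of the path at ωB97M-V/def2-TZVP//B3LYP-D3(BJ)/def2-SVP in the gas phase that comes to 0.1 kcal/mol.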